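Student: Which bonds have to be made and broken in `CC(C)(C)O[C:3]1=[C:7](C(F)(F)F)[O:5][C:1](=[O:2])[C:8]1=[O:4]>>CC(C)(C)O[C:3]([C:7](C(F)(F)F)=[O:5])=[C:8]=[O:4].[C-:1]#[O+:2]`, and what is each molecule on the two sides?

Tutor: Two bonds break, O5-C1 and C1-C8, and each pair of atoms bonded on the product side is bonded in the reactant as well. As drawn, from left to right, this step is a loss of carbon monoxide from a furan-2,3-dione to an alpha-oxoketene. The reactant is a five-membered ring with one oxygen among its members. In that ring, C3 and C7 share a double bond, C7 is joined to O5, O5 to C1, C1 to C8, and C8 to C3. C1 carries O2 by a double bond, and C8 carries O4 by a double bond. C3 bears a tert-butoxy group through its oxygen, and C7 bears a trifluoromethyl group. C1 has three partners in the reactant: O5, C8 and O2. Two molecules stand on the product side. The small one is carbon monoxide, made of C1 and O2 alone, with a negative formal charge on C1 and a positive one on O2. C1-O2 is drawn double in the reactant and triple in this product. The other molecule is the alpha-oxoketene, an open chain. O5-C7 rises to a double bond, which makes C7 a ketone carbon bearing the trifluoromethyl group. C3-C7 drops to a single bond. C8-C3 rises to a double bond, and C8 now has two partners, C3 and O4, each joined by a double bond. C3 has the tert-butoxy oxygen, C7 and C8 as its partners. The energies are electronic, in the gas phase; by reaction energy is meant the difference between the separate, relaxed molecules of the two sides; the geometries come from B3LYP-D3(BJ)/def2-SVP and stay the same at both levels. For this step the calculation gives a reaction energy of 24.5 kcal/mol at B3LYP-D3(BJ)/def2-SVP and of 17.5 kcal/mol at B3LYP-D3(BJ)/def2-TZVP: a shift of -7.0 kcal/mol. Over 350 counted steps of this class, shifts run from -7.7 kcal/mol to -6.1 kcal/mol in eight cases of ten, with a median of -6.6 kcal/mol; this step is among those counted and lies inside that span. With a further step of this class in hand, the reaction energy at B3LYP-D3(BJ)/def2-TZVP is estimated as the one at B3LYP-D3(BJ)/def2-SVP less 6.6 kcal/mol, allowing 1.1 kcal/mol, that span's farthest reach from its median; such a margin covers the move from one level to the other and says nothing of the error left at the second. Applied to this step, the rule turns 24.5 kcal/mol into 17.9 kcal/mol (less 6.6 kcal/mol); at B3LYP-D3(BJ)/def2-TZVP the calculation gives 17.5 kcal/mol, a gap of 0.4 kcal/mol, inside the margin.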